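Notes to self on the cycloaddition `Fc1ccc([C:7]#[N+:5][O-:4])cc1.C[C:6](C=O)=[CH2:1]>>C[C@@:6]1(C=O)[O:4][N:5]=[C:7](c2ccc(F)cc2)[CH2:1]1`, starting from the drawn structures. In `Fc1ccc([C:7]#[N+:5][O-:4])cc1` the reacting carbon C7 carries the para-fluorophenyl ring and is triply bonded to N5, which bears the formal positive charge. O4 sits at the end of this unit with the formal negative charge. In `C[C:6](C=O)=[CH2:1]` the alkene runs between C1 and C6. C1 is a plain methylene end. C6 carries both a methyl group and the aldehyde group.

Reading across to `C[C@@:6]1(C=O)[O:4][N:5]=[C:7](c2ccc(F)cc2)[CH2:1]1`: C7-C1 forms and O4-C6 forms, which makes two new bonds. C7-N5 drops to a double bond, and C1-C6 drops to a single bond. The oxygen therefore ends up on the alkene carbon with two substituents, and that carbon becomes a stereocentre holding methyl, aldehyde, O4 and C1. The product ring as drawn has five members.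

At the saddle point the reacting atoms form a ring of five atoms, and the aldehyde carbonyl group is s-cis to the reacting C1-C6 double bond. The saddle point and the minima on both sides were optimised at B3LYP-D3(BJ)/def2-SVP in the gas phase; every other level is a single point on those structures.

Open questions for this one saddle point. How high is the barrier at the level of the optimisation? What does a change of level do to that number?

Convention before any energy: what follows is electronic energy at B3LYP-D3(BJ)/def2-SVP in the gas phase wherever nothing else is named, with each barrier counted from the separated molecules.

Shift before absolute values. According to the calculation, going from B3LYP-D3(BJ)/def2-SVP to ωB97X-D/def2-TZVP//B3LYP-D3(BJ)/def2-SVP, in electronic energy in the gas phase, raises the barrier, counted from the separated molecules, by 7.4 kcal/mol.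

Now the barriers themselves, level by level: with the saddle point and the minima on both sides kept as optimised at B3LYP-D3(BJ)/def2-SVP, the barrier in electronic energy above the separated molecules in the gas phase comes to 7.0 kcal/mol at B3LYP-D3(BJ)/def2-SVP, 6.0 kcal/mol at B3LYP-D3(BJ)/6-31G(d) and 14.4 kcal/mol at ωB97X-D/def2-TZVP.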